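How high is the barrier in `C[c:9]1[n:10][n:5][cH:6][n:1][n:7]1.CC(C)[C:3](C)=[CH2:11]>>CC(C)[C@@:3]1(C)[C@@:9]2(C)[N:10]=[N:5][C@H:6]([N:1]=[N:7]2)[CH2:11]1`, and what does the transition state look like?

Looking at the structures, the forecaster thought that the nitrogen-rich ring would pull electron density away from C6 and C9 and make them the electrophilic ends. Before we follow that thought, let us fix what is drawn. The step drawn here, read from left to right, is a Diels-Alder reaction of an azine with an alkene. Partner A is `C[c:9]1[n:10][n:5][cH:6][n:1][n:7]1`, which bears N1, N5, C6, N7, C9 and N10, and partner B is `[CH2:11]=[C:3](C)C(C)C`, which bears C3 and C11. The ring of partner A runs C9, N10, N5, C6, N1, N7 and back to C9, with a methyl group on C9 and a hydrogen on C6. In partner B, C3 carries a methyl group and an isopropyl group, and C11 is a methylene end joined to C3 by the double bond. Two bonds form, C9-C3 and C6-C11, and C3-C11 drops to a single bond.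

Now back to the forecast. The forecaster expected partner B to donate from its terminal carbon, C11. It reasoned that C6-C11 should be the shorter forming bond at the transition state and C9-C3 the longer one. It also argued that a C9-C3 contact would press a substituted ring carbon against a carbon on its way to becoming quaternary. The forecaster concluded that the system would keep C9 and C3 apart at the saddle point and advance C6-C11, where a ring carbon bearing only hydrogen would meet a methylene. The methyl group on the ring should slightly dampen its electrophilicity, and pairing the two substituted ends should add a cost to the barrier. With the adduct strongly exergonic and the forming bonds still long, the transition state should lie early, closer to the separated partners than to the bicyclic product.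

Let us set the terms of the calculation. The level is PBE0-D3(BJ)/def2-TZVP//B3LYP-D3(BJ)/def2-SVP in the gas phase, the energies are given in free energy (low modes after Grimme, 1 atm) and a barrier is counted from the complex of the two partners, unless something else is named. The saddle point carries a single imaginary frequency of 493i cm-1, and the path has a single stage. Start at the methylene end, where the optimised structure has C6-C11 measuring 1.99 Å at the transition state. The forecast of 2.15 Å for C6-C11 was 0.16 Å too long. At the contact between the two substituted carbons, the calculation finds C9-C3 measuring 2.39 Å. The forecast of 2.55 Å for C9-C3 was 0.16 Å too long. For scale, the closed adduct has C6-C11 measuring 1.55 Å at the product end of the path and C9-C3 measuring 1.60 Å.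

Next, how far has each bond come? The charges are IAO charges and the bond orders are of Wiberg's kind, in the IAO basis, at B3LYP-D3(BJ)/def2-SVP. The two forming bonds stand at a C6-C11 bond order of 0.47 at the transition state and a C9-C3 bond order of 0.27. Within the ring you find an N7-N1 bond order of 1.61 and an N10-N5 bond order of 1.59. The old double bond of partner B stands at a C3-C11 bond order of 1.43. C6-C11 has made 49% of its change in bond order, and C9-C3 has made 30% of its change in bond order. On average the two forming bonds stand at 40% of their change in bond order. The blind forecast that the transition state would be early holds: the saddle point is early.

As the atoms cross the saddle point, C6-C11 makes up 74% of the stretching of the two forming bonds in the imaginary mode. The step carries a synchronicity of 0.76 at the transition state. Charge moves as well: partner A has taken up 0.18 e of charge at the transition state, and partner B has given up 0.18 e of charge at the transition state.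

That leaves the height you asked about. The step has a reaction energy that comes to -10.2 kcal/mol in free energy (low modes after Grimme, 1 atm) between the minima at the two ends of the path at PBE0-D3(BJ)/def2-TZVP//B3LYP-D3(BJ)/def2-SVP in the gas phase. For the climb itself the calculation gives a barrier of 20.0 kcal/mol in free energy (low modes after Grimme, 1 atm) above the complex of the two partners at PBE0-D3(BJ)/def2-TZVP//B3LYP-D3(BJ)/def2-SVP in the gas phase. The blind forecast of 25.0 kcal/mol for the barrier in free energy (low modes after Grimme, 1 atm) above the complex of the two partners at PBE0-D3(BJ)/def2-TZVP//B3LYP-D3(BJ)/def2-SVP in the gas phase was 5.0 kcal/mol too high.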